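Which bonds have to be made and broken to take `Cl[C:7]1=[CH:2][CH:3]=[CH:8]C1.C=C[CH:4]=[O:5]>>C=C[C@@H:4]1[C@H:8]2C[C@:7](Cl)([CH:2]=[CH:3]2)[O:5]1` from left to right? C8-C4 and C7-O5 are the two bonds that must form, and no bond has to break outright.

The step drawn here, read from left to right, is a hetero-Diels-Alder reaction of a diene with a heterodienophile.

What is the diene? It is `Cl[C:7]1=[CH:2][CH:3]=[CH:8]C1`, a ring of five carbon atoms. The double bonds lie at C2-C7 and C3-C8, linked through C2-C3, and a methylene group closes the ring between C7 and C8. The two ends of the diene are C7 and C8. C7 carries the chlorine atom, and C8 carries one hydrogen.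

What is the heterodienophile? It is `C=C[CH:4]=[O:5]`, an aldehyde. Its reacting double bond is C4-O5. C4 carries one hydrogen and a vinyl group, and O5 carries nothing further.

Which atom meets which? C8, the end of the diene with the hydrogen, bonds to C4. C7, the end with the chlorine atom, bonds to O5.

What becomes of the other bonds? C2-C7 drops to a single bond, C8-C3 drops to a single bond, and C4-O5 drops to a single bond. C3-C2 rises to a double bond.

What shape does the saddle point have? At the transition state the reacting atoms C7, C2, C3, C8, C4 and O5 form a ring of six atoms, and the shape is endo.

What is new in the product? In `C=C[C@H:4]1[O:5][C@@:7]2(Cl)[CH:2]=[CH:3][C@@H:8]1C2` a new ring runs through C4, O5, C7, C2, C3 and C8, and the methylene group of the diene bridges C7 and C8. C7 now bears both the chlorine atom and O5, and C4 bears the vinyl group, O5 and C8.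

Geometries from B3LYP-D3(BJ)/def2-SVP; on them electronic energies in the gas phase, barriers from the separated molecules. Between M06-2X/def2-TZVP and ωB97M-V/def2-TZVP this step's barrier moves by -0.9 kcal/mol: from 22.1 kcal/mol to 21.2 kcal/mol. Of its class 638 steps are computed alike: for them that move has a median of -0.2 kcal/mol, and eight of ten lie between -1.2 kcal/mol and +0.8 kcal/mol: this step lies inside that span. The class's median move, -0.2 kcal/mol, is small: what counts on a next step of this class computed alike is the allowance: the barrier at M06-2X/def2-TZVP with the median added came within 1.0 kcal/mol of the barrier at ωB97M-V/def2-TZVP in eight of ten or more of these steps. For this step too the sum came within the allowance: 21.9 kcal/mol, 0.7 kcal/mol from its barrier at ωB97M-V/def2-TZVP.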